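Let me start with what is drawn. The diazo partner is `Clc1ccc([CH:2]=[N+:8]=[N-:1])cc1`: C2 carries one hydrogen and a chlorophenyl ring, and it is bonded to N8, which is bonded to the terminal N1. The alkyne is `C[C:9]#[C:4]C(F)F`: C9 bears a methyl group and C4 bears a difluoromethyl group.

The two alkyne carbons carry different groups. That gives two ways to add, and I write both down. Path 1 is `Clc1ccc([CH:2]=[N+:8]=[N-:1])cc1.C[C:9]#[C:4]C(F)F>>C[C:9]1=[C:4](C(F)F)[N:1]=[N:8][C@H:2]1c1ccc(Cl)cc1`: C2-C9 forms and N1-C4 forms. Path 2 is `Clc1ccc([CH:2]=[N+:8]=[N-:1])cc1.C[C:9]#[C:4]C(F)F>>C[C:9]1=[C:4](C(F)F)[C@@H:2](c2ccc(Cl)cc2)[N:8]=[N:1]1`: C2-C4 forms and N1-C9 forms. Each product is a ring of five atoms, and in each C2-N8 drops to a single bond and C4-C9 drops from a triple to a double bond. In the product of path 1, C2 stands next to the methyl-bearing C9. In the product of path 2, C2 stands next to C4 and its difluoromethyl group.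

What would these groups do? The forecaster reasoned that the aryl ring would make C2 the nucleophilic end of the dipole. The forecaster argued that the difluoromethyl group would pull the acceptor orbital's weight onto C9. The forecaster expected that path 1 would pair C2 with that site and that path 2 would be electronically mismatched. The forecaster reasoned that the aryl group and the difluoromethyl group would get in each other's way as neighbours on the forming ring of path 2. The forecaster judged that both effects would be moderate because a difluoromethyl group would be a weaker acceptor than a carbonyl. The forecaster expected that path 1 would have the lower barrier and that a clear gap would separate the two paths.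

Now I need energies. What follows is electronic energy at ωB97M-V/def2-TZVP on geometries from B3LYP-D3(BJ)/def2-SVP in the gas phase, with each barrier counted from the complex of the two partners, wherever nothing else is named. On the barriers, the blind forecast that path 1 would have the lower barrier does not hold: the barrier in electronic energy above the complex of the two partners at ωB97M-V/def2-TZVP//B3LYP-D3(BJ)/def2-SVP in the gas phase on path 2, 19.3 kcal/mol, is lower than that on path 1, 21.0 kcal/mol. The blind forecast of 2.5 kcal/mol for the gap by which path 1 would lie below the other, both barriers taken in electronic energy above the complex of the two partners at ωB97M-V/def2-TZVP//B3LYP-D3(BJ)/def2-SVP in the gas phase, came out 4.2 kcal/mol too large.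

I set the two saddle points side by side. Between them, the barrier in electronic energy above the complex of the two partners at ωB97M-V/def2-TZVP//B3LYP-D3(BJ)/def2-SVP in the gas phase of path 2 lies 1.7 kcal/mol below that of path 1. Path 2 is favoured over path 1, of the paths computed.

Next I look at the saddle points themselves. At each one the reacting atoms form a ring of five atoms. The optimised structure of path 1 has lengths of 2.26 Å for C2-C9 and 2.25 Å for N1-C4 at the transition state of path 1. The one on path 2 has lengths of 2.25 Å for C2-C4 and 2.29 Å for N1-C9 at the transition state of path 2. For the rest, by bond order is meant the Wiberg bond order in the IAO basis, by charge the IAO charge, at B3LYP-D3(BJ)/def2-SVP. The transition state is early in both paths.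

Now I turn to the two alkyne carbons, where the paths place different partners. Path 1 has -0.02 e on C9 at the transition state of path 1 and -0.13 e on C4. Path 2 has -0.01 e on C9 at the transition state of path 2 and -0.14 e on C4. The two paths are about the same in the charge on C2 and the charge on N1, all at the transition state.

That leaves the far ends of the two paths, the two ring products. The reaction energy in electronic energy between the minima at the two ends of the path at ωB97M-V/def2-TZVP//B3LYP-D3(BJ)/def2-SVP in the gas phase on path 1, -48.3 kcal/mol, and that on path 2, -49.0 kcal/mol, are about the same.

One more pair of barriers remains for me to read. The same saddle points also carry a barrier on path 2 of 17.5 kcal/mol in electronic energy above the complex of the two partners at B3LYP-D3(BJ)/def2-SVP in the gas phase and a barrier on path 1 of 20.4 kcal/mol in electronic energy above the complex of the two partners at B3LYP-D3(BJ)/def2-SVP in the gas phase.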